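On the left of `C[C:3]#[N+:1][N-:9][CH:8]=[O:6]>>C[c:3]1[n:1][n:9][cH:8][o:6]1`, a methyl group sits on C3 and a hydrogen on C8. C3 carries no other substituent, and its remaining three bonds, drawn as a triple bond, all run to N1. C8 is the carbon of a formyl group: besides its hydrogen, it has a double bond to O6 and a single bond to N9. As drawn, from left to right, this step is a ring closure of an N-acyl nitrile imine to a 1,3,4-oxadiazole.

What lies between the two ends of the molecule? The heavy atoms run in an open chain: C3, N1, N9, C8, O6. N1 bears a formal positive charge and N9 a formal negative charge. Neither nitrogen carries a substituent, and O6 is bonded to C8 alone. The reacting ends of the chain are therefore C3 and O6.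

Which bond is new? C3-O6 forms, and it joins those two ends, so a ring closes. No bond is drawn as breaking.

What becomes of the bonds already present? C3-N1 drops to a double bond, and those two atoms stay joined as neighbours in the ring. C8-O6 drops to a single bond, while N9-C8 gains double-bond character.

What does the product have that the reactant lacks? `C[c:3]1[n:1][n:9][cH:8][o:6]1` is a neutral five-membered ring, with both formal charges gone. C3 now bears its methyl group and a bond to O6.

On geometries from B3LYP-D3(BJ)/def2-SVP throughout: electronic energies in the gas phase, with barriers from the reactant at its lowest located minimum.

-2.3 kcal/mol: by so much this step's barrier moves from B3LYP-D3(BJ)/def2-SVP, 7.0 kcal/mol, to ωB97M-V/def2-TZVP, 4.7 kcal/mol. Eight of ten of the 97 steps of its class computed alike show a move between -2.3 kcal/mol and -1.4 kcal/mol, with a median of -1.6 kcal/mol: this step lies at the lower edge of that span. In eight of ten or more of these steps the class's median, added to the barrier at B3LYP-D3(BJ)/def2-SVP, gave the barrier at ωB97M-V/def2-TZVP to within 0.7 kcal/mol: on a next step of the class computed alike allow for that much. For this step the sum is 5.4 kcal/mol and the barrier at ωB97M-V/def2-TZVP 4.7 kcal/mol: 0.7 kcal/mol apart, within the allowance; without the median added the miss is 2.3 kcal/mol; this step is itself among the 97 steps counted.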